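`[CH2:4]=[O+:9][O-:3].Clc1cccc([CH:1]=[CH2:8])c1`

One position varies, and I fix on it straight away: the group on C1. Ten groups are tried there: 3-chlorophenyl, dimethylcarbamoyl, 4-bromophenyl, 4-(methylthio)phenyl, 4-pyridyl, 4-acetylphenyl, 3-methoxyphenyl, 2-methoxyphenyl, 3-fluorophenyl and 2-furyl.

I draw one member in full: `[CH2:4]=[O+:9][O-:3].Clc1cccc([CH:1]=[CH2:8])c1>>Clc1cccc([C@@H:1]2[O:3][O:9][CH2:4][CH2:8]2)c1`. The partner is the same in every member, `[CH2:4]=[O+:9][O-:3]`, a chain of C4, O9 and O3. The other molecule carries the double bond between C1 and C8. Now the changes, and I settle them from the drawing. Two bonds form, C4-C8 and O3-C1. C4-O9 drops to a single bond, and so does C8-C1. The product `Clc1cccc([C@H]2CCOO2)c1` holds a ring of five atoms, two of them oxygen, and that ring is common to all ten.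

What differs? Only the group bonded directly to C1, the carbon that takes up O3. C8 stays a methylene end throughout. I sort the groups as drawn. Seven are phenyl rings with one substituent: three have it meta to C1, three para, and one ortho. Two are other rings: the 4-pyridyl member, `[CH2:8]=[CH:1]c1ccncc1`, has a nitrogen in a six-membered ring, and the 2-furyl member, `[CH2:8]=[CH:1]c1ccco1`, has an oxygen in a five-membered ring. One has no ring in the group at all: the dimethylcarbamoyl member, `[CH2:8]=[CH:1]C(=O)N(C)C`, puts a carbonyl carbon on C1.

How high is each barrier? I need the energy convention now. Barriers are counted from the separated molecules; unless something else is named they are given in electronic energy, in the gas phase, at ωB97M-V/def2-TZVP//B3LYP-D3(BJ)/def2-SVP.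

I take the members in pairs. I begin with a meta chloro ring against the carbonyl group: the barrier in electronic energy above the separated molecules at ωB97M-V/def2-TZVP//B3LYP-D3(BJ)/def2-SVP in the gas phase for the dimethylcarbamoyl member, -7.4 kcal/mol, is lower than that for the 3-chlorophenyl member, -3.9 kcal/mol. Next, two para rings: the barrier in electronic energy above the separated molecules at ωB97M-V/def2-TZVP//B3LYP-D3(BJ)/def2-SVP in the gas phase for the 4-bromophenyl member, -3.8 kcal/mol, and that for the 4-(methylthio)phenyl member, -3.7 kcal/mol, are about the same. A nitrogen in the ring comes up against a para acetyl group: the barrier in electronic energy above the separated molecules at ωB97M-V/def2-TZVP//B3LYP-D3(BJ)/def2-SVP in the gas phase for the 4-pyridyl member, -3.6 kcal/mol, and that for the 4-acetylphenyl member, -3.7 kcal/mol, are about the same. The two methoxyphenyl members differ only in the place of the methoxy group. For that pair, the barrier in electronic energy above the separated molecules at ωB97M-V/def2-TZVP//B3LYP-D3(BJ)/def2-SVP in the gas phase for the 3-methoxyphenyl member, -3.6 kcal/mol, and that for the 2-methoxyphenyl member, -4.4 kcal/mol, are about the same. The last pair sets a meta fluoro ring beside the furan ring: the barrier in electronic energy above the separated molecules at ωB97M-V/def2-TZVP//B3LYP-D3(BJ)/def2-SVP in the gas phase for the 3-fluorophenyl member, -3.7 kcal/mol, and that for the 2-furyl member, -3.3 kcal/mol, are about the same. Over all ten the calculation finds a range of 4.1 kcal/mol between the lowest and the highest value of the barrier in electronic energy above the separated molecules at ωB97M-V/def2-TZVP//B3LYP-D3(BJ)/def2-SVP in the gas phase in the series.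

Which other quantity changes along with this? I take one at a time, and the reaction energy comes next. Computed across the members, in rising order of the reaction energy in electronic energy between the separate, relaxed molecules of the two sides at ωB97M-V/def2-TZVP//B3LYP-D3(BJ)/def2-SVP in the gas phase: the 2-methoxyphenyl member, -72.2 kcal/mol, and the dimethylcarbamoyl member, -72.0 kcal/mol, about the same; the 3-methoxyphenyl member, -70.7 kcal/mol, and the 4-acetylphenyl member, -70.4 kcal/mol, and the 4-pyridyl member, -70.4 kcal/mol, and the 3-fluorophenyl member, -70.3 kcal/mol, and the 3-chlorophenyl member, -70.2 kcal/mol, and the 4-bromophenyl member, -70.1 kcal/mol, and the 4-(methylthio)phenyl member, -70.0 kcal/mol, about the same; the 2-furyl member, -68.1 kcal/mol.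

Does the reaction energy go along with the barrier here?

Among the ten members, in every pair that differs in both, the lower barrier in electronic energy above the separated molecules at ωB97M-V/def2-TZVP//B3LYP-D3(BJ)/def2-SVP in the gas phase goes with the lower reaction energy between the separate, relaxed molecules of the two sides; in one further pair the barrier differs though the reaction energy does not.

I turn to the saddle point itself. For that, by bond order is meant the Wiberg bond order in the IAO basis, by charge the IAO charge, at B3LYP-D3(BJ)/def2-SVP. Where on the path does it stand? The transition state is early in all ten members. One atom remains for me to check, the methylene end. Does its charge change from member to member? In rising order of the charge on C8 at the transition state: the 2-furyl member, -0.32 e, and the 2-methoxyphenyl member, -0.32 e, and the 4-(methylthio)phenyl member, -0.32 e, and the 3-chlorophenyl member, -0.31 e, and the 3-fluorophenyl member, -0.31 e, and the 3-methoxyphenyl member, -0.31 e, and the 4-acetylphenyl member, -0.31 e, and the 4-bromophenyl member, -0.31 e, and the 4-pyridyl member, -0.31 e, about the same; the dimethylcarbamoyl member, -0.28 e.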